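How high is the barrier of this step, and what does that number really mean?

Take the ring of six atoms in which the bonds change, in the step `c1co[c:9]([B:4]2OCCO2)c1.C[C:1](=[O:7])[OH:6]>>c1co[cH:9]c1.C[C:1]([O:7][B:4]1OCCO1)=[O:6]`. Walk round it: C9, B4, O7, C1, O6, H6, and back to C9. Along this ring, B4-C9 breaks, H6-O6 breaks, B4-O7 forms and C9-H6 forms. O6-C1 gains double-bond character and C1-O7 drops to a single bond. So the boron atom ends on the oxygen O7, and H6 ends on C9. The step drawn here, read from left to right, is a protonolysis of a carbon-boron bond by a carboxylic acid through a six-membered ring.

Several questions are open now. How high is the pass that this ring of atoms has to cross? From which point is its height counted? Does that height stay put when the method for the energy changes, or when a solvent surrounds the molecules?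

One convention comes before any number: barriers are counted from the separated molecules; unless something else is named they are given in electronic energy, in the gas phase, at ωB97M-V/def2-TZVP//B3LYP-D3(BJ)/def2-SVP. For this saddle point the calculation arrives at a barrier in electronic energy above the separated molecules at ωB97M-V/def2-TZVP//B3LYP-D3(BJ)/def2-SVP in the gas phase that comes to 16.0 kcal/mol.

The two partners can also meet and form a complex, and that minimum offers a second starting point. The same saddle point then carries a barrier in electronic energy above the complex of the two partners at ωB97M-V/def2-TZVP//B3LYP-D3(BJ)/def2-SVP in the gas phase that comes to 23.7 kcal/mol. How far apart do the two zeros lie? Counted from the complex of the two partners the barrier in electronic energy at B3LYP-D3(BJ)/def2-SVP in the gas phase is 10.7 kcal/mol higher than counted from the separated molecules. Keep basis-set superposition in mind: with a double-zeta basis, partners that sit close use each other's basis functions, so the complex and the saddle point both come out a few kcal/mol too low relative to the separated molecules.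

Now leave every atom where it stands and change only the method that prices the structures. With the saddle point and the minima on both sides kept as optimised at B3LYP-D3(BJ)/def2-SVP, the barrier in electronic energy above the separated molecules in the gas phase comes to 9.5 kcal/mol at B3LYP-D3(BJ)/def2-SVP, 18.2 kcal/mol at ωB97X-D/6-311+G(d,p), 18.0 kcal/mol at ωB97X-D/def2-TZVP and 16.0 kcal/mol at ωB97M-V/def2-TZVP. The geometry's own method serves as the reference for two direct comparisons. Set against B3LYP-D3(BJ)/def2-SVP, ωB97X-D/6-311+G(d,p)//B3LYP-D3(BJ)/def2-SVP raises the barrier, counted from the separated molecules, by 8.7 kcal/mol, both in electronic energy in the gas phase. The second comparison runs the same way. Set against B3LYP-D3(BJ)/def2-SVP, ωB97X-D/def2-TZVP//B3LYP-D3(BJ)/def2-SVP raises the barrier, counted from the separated molecules, by 8.5 kcal/mol, both in electronic energy in the gas phase.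

Last comes the surrounding continuum. Take one solvent under two models: going from the gas phase to a conductor-like polarizable continuum model of acetonitrile at B3LYP-D3(BJ)/def2-SVP, in electronic energy, raises the barrier, counted from the separated molecules, by 2.0 kcal/mol, and going from the gas phase to the SMD (solvation model based on density) continuum model of acetonitrile at B3LYP-D3(BJ)/def2-SVP, in electronic energy, raises the barrier, counted from the separated molecules, by 1.7 kcal/mol. Then take a second solvent, again under two models: going from the gas phase to a conductor-like polarizable continuum model of toluene at B3LYP-D3(BJ)/def2-SVP, in electronic energy, raises the barrier, counted from the separated molecules, by 1.2 kcal/mol, and going from the gas phase to the SMD (solvation model based on density) continuum model of toluene at B3LYP-D3(BJ)/def2-SVP, in electronic energy, moves the barrier, counted from the separated molecules, by 0.9 kcal/mol, which counts as about the same.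

Where does the step lead? The step shows a reaction energy in electronic energy between the minima at the two ends of the path at B3LYP-D3(BJ)/def2-SVP in the gas phase that comes to -13.2 kcal/mol. The step has a reaction energy in electronic energy between the minima at the two ends of the path at ωB97M-V/def2-TZVP//B3LYP-D3(BJ)/def2-SVP in the gas phase that comes to -12.9 kcal/mol.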